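`COC(=O)[CH:5]=[N+:9]=[N-:4].CO[C:1]#[CH:6]>>COC(=O)[C@H:5]1[N:9]=[N:4][C:1](OC)=[CH:6]1`

`CC(C)(C)[CH:5]=[N+:9]=[N-:4].CO[C:1]#[CH:6]>>CO[C:1]1=[CH:6][C@H:5](C(C)(C)C)[N:9]=[N:4]1`

The pair shown is made of two reactions of a single class: from left to right as drawn, a 1,3-dipolar cycloaddition of a diazo compound to an alkyne each time.

The single change between the two structures is the group on C5: a methoxycarbonyl group in the methoxycarbonyl member, a tert-butyl group in the tert-butyl member. The left-hand side of each reaction holds two separate molecules. One is the diazo compound, a chain of C5, N9 and N4 with a formal positive charge on N9, a formal negative charge on N4, and one hydrogen and the varied group on C5. The other, common to both members, is an alkyne with a methoxy group on C1 and a hydrogen on C6. The right-hand side holds one molecule, a ring of five atoms in the sequence C5, N9, N4, C1, C6. Two bonds form, C5-C6 and N4-C1. C5-N9 drops to a single bond. C6-C1, a triple bond on the left-hand side, is a double bond on the right-hand side. The two formal charges are gone. The varied group sits directly on C5, an atom whose bonds change, on both sides of each reaction: it is joined through its carbonyl carbon in the methoxycarbonyl member and through its quaternary carbon in the tert-butyl member.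

The reaction energies compared are electronic ones, for the gas phase; a reaction energy is, for both members, the difference between the separate, relaxed molecules of the two sides, left-hand side subtracted from right-hand side; the same structures, those optimised at B3LYP-D3(BJ)/def2-SVP, are used at both levels; two reaction energies within 1.0 kcal/mol of each other are too close to call; otherwise the more negative one is named as the lower.

The methoxycarbonyl member has a reaction energy of -52.7 kcal/mol at M06-2X/def2-TZVP, the tert-butyl member one of -63.4 kcal/mol, so that the tert-butyl member lies 10.7 kcal/mol lower.

At ωB97M-V/def2-TZVP the methoxycarbonyl member shows a reaction energy of -58.5 kcal/mol, the tert-butyl member one of -68.7 kcal/mol: a difference of 10.2 kcal/mol, and the tert-butyl member lies lower.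

Run the tert-butyl member's reaction forwards and the methoxycarbonyl member's backwards, on paper: the energy of that exchange is the tert-butyl member's reaction energy less the methoxycarbonyl member's.

The methoxycarbonyl member's reaction energy shifts by -5.8 kcal/mol between M06-2X/def2-TZVP and ωB97M-V/def2-TZVP; the tert-butyl member's shifts by -5.3 kcal/mol; with its sign, the difference is -10.7 kcal/mol before and -10.2 kcal/mol after the change, 0.5 kcal/mol apart.

The count for this class covers 329 pairs built from 315 reactions: the median sizes are 5.1 kcal/mol for the shift of a reaction energy and 0.4 kcal/mol for the change of a difference; in eight pairs out of ten the change stays at 0.7 kcal/mol or less; ranking is possible at M06-2X/def2-TZVP for 261 pairs: at ωB97M-V/def2-TZVP the ranking comes out the same in 254, opposite in none, too close to call in 7; that count includes this pair.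

If a further pair from the class is to be judged, take the difference at ωB97M-V/def2-TZVP to be its value at M06-2X/def2-TZVP: within 0.7 kcal/mol of that value eight times out of ten; of the 261 ranked pairs the ranking survives in 254; for a single reaction energy the median shift is 5.1 kcal/mol, two times the difference's 0.4 kcal/mol or more; agreement between the two settings is counted; the accuracy of either level is a separate matter.

For this pair the rule is off by 0.5 kcal/mol, a miss within the 0.7 kcal/mol that covers eight pairs in ten; at M06-2X/def2-TZVP as at ωB97M-V/def2-TZVP, the lower reaction energy belongs to the tert-butyl member.

How often such an estimate holds was counted on some computed cases of the class; for further cases it may hold less often.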